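Groups at the reacting atoms, read straight off the drawing: `C[B:7](C)[CH2:2][C:6](c1cccc(C#N)c1)=[O:5]>>C[B:7](C)[O:5][C:6](c1cccc(C#N)c1)=[CH2:2]`. As drawn, from left to right, this step is a 1,3-shift of boron from carbon to oxygen in an alpha-boryl ketone.

The reactant is a ketone with a dimethylboryl group on the carbon next to the carbonyl. B7 bears two methyl groups and C2, three carbon neighbours in all. C2 is a methylene carbon: two hydrogens, with B7 on one side and C6 on the other. C6 is the carbonyl carbon, double-bonded to O5 and single-bonded to C2 and to a benzene ring. That ring carries a cyano group meta to C6. O5 is bonded to C6 alone. The four reacting atoms make a chain, B7, C2, C6, O5, with B7 and O5 at its two ends.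

The two methyl groups on B7, the benzene ring, the cyano group and the two hydrogens on C2 keep all their bonds from one side of the arrow to the other. Four bonds change, all of them within the chain or across its ends. B7-O5 forms, joining the two ends. B7-C2 breaks. C2-C6 rises to a double bond. C6-O5 drops to a single bond.

New in the product are the boron-oxygen bond and the carbon-carbon double bond. B7 now bears two methyl groups and O5, O5 links B7 to C6, and C2 is a terminal methylene carbon double-bonded to C6, which still bears the benzene ring.

Geometries from B3LYP-D3(BJ)/def2-SVP; on them electronic energies in the gas phase, barriers from the reactant at its lowest located minimum. This step's barrier is 10.2 kcal/mol at B3LYP-D3(BJ)/def2-SVP and 9.3 kcal/mol at ωB97M-V/def2-TZVP: it moves by -0.9 kcal/mol. That move has a median of -1.8 kcal/mol in its class (59 steps computed alike) and runs from -2.7 kcal/mol to -0.8 kcal/mol in eight of ten: this step lies inside that span. What to allow for on a next step of this class computed alike: 1.0 kcal/mol around the barrier at B3LYP-D3(BJ)/def2-SVP with the class's median added, as in eight of ten or more of these steps. For this step the sum is 8.4 kcal/mol and the barrier at ωB97M-V/def2-TZVP 9.3 kcal/mol: 0.9 kcal/mol apart, within the allowance; without the median added the miss is 0.9 kcal/mol; this step is one of the 59 steps counted.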